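Groups on or next to the reacting atoms in `Cl[C:9]1=[CH:13][CH:11]=[CH:12][CH2:10][CH2:1]1.C[C:4]#[C:7]C>>Cl[c:9]1[cH:13][cH:11][cH:12][cH:10][cH:1]1.C/[CH:4]=[CH:7]\C`: a chlorine on C9, which is bonded to C1, and a methyl on each of C4 and C7.

The step drawn here, read from left to right, is a transfer of two hydrogens from a cyclohexadiene to an alkyne, drawn as one step.

Left side: `Cl[C:9]1=[CH:13][CH:11]=[CH:12][CH2:10][CH2:1]1` is a chlorocyclohexadiene, and `C[C:4]#[C:7]C` is an alkyne whose carbons C4 and C7 share a triple bond. The ring of the chlorocyclohexadiene has two neighbouring methylene groups, C10 and C1, each with two hydrogens. Right side: `Clc1ccccc1` is chlorobenzene, and `C/[CH:4]=[CH:7]\C` is the cis alkene, with its two methyls on the same side of C4-C7.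

H10 passes from C10 to C4: H10-C10 breaks and H10-C4 forms. H1 passes from C1 to C7: C1-H1 breaks and H1-C7 forms. C4-C7 is a triple bond on the left and a double bond on the right, where C4 and C7 each carry one methyl and one hydrogen. C10 and C1 each carry one hydrogen on the right. C10-C1, C10-C12, C1-C9 and C13-C11, single as drawn on the left, gain double-bond character in the benzene ring. C9-C13 and C11-C12, double as drawn on the left, are benzene ring bonds on the right.

The two levels differ in how the energy is computed, not in the structures: the geometries are those of B3LYP-D3(BJ)/def2-SVP; electronic energies in the gas phase are used throughout; by reaction energy is meant the difference between the separate, relaxed molecules of the two sides.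

This step's reaction energy is -46.0 kcal/mol at B3LYP-D3(BJ)/def2-SVP and -42.4 kcal/mol at ωB97M-V/def2-TZVP: a shift of +3.6 kcal/mol.

Over 46 counted steps of this class, the shift has its median at +4.2 kcal/mol; +3.3 kcal/mol to +5.3 kcal/mol holds eight of ten; this step, one of those counted, lies inside that span.

As to a further step of the class, its reaction energy at B3LYP-D3(BJ)/def2-SVP plus 4.2 kcal/mol stands for the one at ωB97M-V/def2-TZVP, allowing 1.1 kcal/mol (how far that span reaches from its median); such a margin covers the move from one level to the other and says nothing of the error left at the second.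

For this step the rule yields -46.0 kcal/mol plus 4.2 kcal/mol, that is -41.8 kcal/mol, where ωB97M-V/def2-TZVP gives -42.4 kcal/mol; the two values lie 0.6 kcal/mol apart, inside the margin; if the 4.2 kcal/mol is left out, the gap comes to 3.6 kcal/mol.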